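Groups at the reacting atoms, read straight off the drawing: `C[S:7][O:2][CH2:9][C:3]#[C:8]CC#N>>C[S@@:7](=[O:2])[C:8](CC#N)=[C:3]=[CH2:9]`. The step drawn here, read from left to right, is a [2,3]-sigmatropic rearrangement of a propargylic sulfenate to an allenyl sulfoxide.

Note to self: both molecules are open chains, with no ring as drawn. In the reactant, S7 carries a methyl group and a single bond to O2, and O2 is joined by a single bond to C9. C9 is a methylene carbon with two hydrogens, bonded to O2 on one side and to C3 on the other. C3 and C8 are the two alkyne carbons, held by the triple bond. C8 carries the cyanomethyl arm: a methylene carbon, then the cyano group. The bonds inside that arm stay as drawn, and the methyl group stays on S7.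

Now the changes. One bond forms: C8-S7, joining the sulfur to the alkyne carbon that carries the cyanomethyl arm. One bond breaks: C9-O2, which detaches the oxygen from the carbon chain. Three bonds change order, neither forming nor breaking: O2-S7 rises to a double bond, C3-C9 rises to a double bond, and C8-C3 drops from a triple to a double bond. At the saddle point the reacting atoms S7, O2, C9, C3 and C8 form a ring of five atoms.

New in `[CH2:9]=[C:3]=[C:8](CC#N)[S@@:7](C)=[O:2]` are an allene running through C8, C3 and C9, with a bare methylene end at C9, and a sulfoxide sulfur. S7 now bears the methyl group, O2 and C8, and is drawn with a defined configuration.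

Gas phase, electronic energies, barriers from the reactant at its lowest located minimum; the geometries come from B3LYP-D3(BJ)/def2-SVP. This step's barrier is 18.7 kcal/mol at B3LYP-D3(BJ)/def2-SVP and 18.5 kcal/mol at ωB97M-V/def2-TZVP: it moves by -0.2 kcal/mol. That move has a median of +1.7 kcal/mol in its class (42 steps computed alike) and runs from +0.2 kcal/mol to +3.6 kcal/mol in eight of ten: this step lies under the lower end of that span. For a next step of this class computed alike: add the class's median to the barrier at B3LYP-D3(BJ)/def2-SVP and allow for 1.9 kcal/mol: in eight of ten or more of these steps the sum lay that near the barrier at ωB97M-V/def2-TZVP. For this step too the sum came within the allowance: 20.4 kcal/mol, 1.9 kcal/mol from its barrier at ωB97M-V/def2-TZVP; that allowance is the span's longer side: a step can lie beyond the nearer end of the span and within the allowance; taken as it is, the barrier at B3LYP-D3(BJ)/def2-SVP misses that at ωB97M-V/def2-TZVP by 0.2 kcal/mol; this step is itself among the 42 steps counted.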